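Bonds that have to break in `C[c:3]1[n:8][n:5][n:9](C(F)F)[n:6]1>>C[C:3]#[N+:6][N-:9]C(F)F.[N:8]#[N:5]`: C3-N8 and N9-N5, and no new bond has to form. C3-N6 and N5-N8 stay, and each of them is a triple bond in the drawn products.

Now the reactant, atom by atom. It is a tetrazole, a five-membered ring of one carbon and four nitrogens. Going round it: C3, N8, N5, N9, N6, and back to C3. C3 carries the methyl group. N9 carries the difluoromethyl group and stands between N5 and N6. N8 and N5 carry no substituent.

Mark the two breaking bonds on that ring and look at what is left. C3-N8 joins carbon to nitrogen, and N9-N5 joins two nitrogens. They are not neighbouring ring bonds: N8 and N5 lie on one arc between them, and C3, N6 and N9 lie on the other. Cutting both splits the ring into a two-atom piece and a three-atom piece.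

N8 and N5 leave as dinitrogen. C3, N6 and N9 stay linked as an open chain, with the methyl group still on C3 and the difluoromethyl group still on N9. That chain is the other product, a nitrile imine: C3 triply bonded to N6, N6 with a formal plus charge, N9 with a formal minus charge. The two formal charges sit on neighbouring atoms and cancel, so the chain is neutral overall, as the reactant is. No hydrogen moves, and neither substituent changes its atom. One molecule goes in, two come out, and both bonds break in the same step.

How high is the barrier to this split?

No structure was relaxed in a solvent: each number there rests on single points at the gas-phase geometries and is set against the gas phase; energies are electronic, at B3LYP-D3(BJ)/def2-SVP, the barrier counted from the minimum at the reactant end of the path; 0.5 kcal/mol or less counts as about the same.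

For the ring splitting into these two fragments, the calculation gives a barrier of 35.9 kcal/mol in the gas phase.

In acetonitrile the conductor-like model raises the barrier by 0.8 kcal/mol and SMD raises it by 1.5 kcal/mol.

In toluene the conductor-like model raises the barrier by 0.5 kcal/mol and SMD raises it by 0.9 kcal/mol: the first counts as about the same as in the gas phase.

In the conductor-like model the barrier comes out about the same in acetonitrile and in toluene: 0.3 kcal/mol apart.

Charges are IAO charges.

The labelled atoms are the ring atoms as drawn, C3, N8, N5, N9 and N6; at them C3-N8 and N9-N5 break, and C3-N6 and N5-N8 are triple bonds in the drawn products.

At the transition state the labelled atoms bear 0.33 e less charge, signs aside, than at the reactant end of the path.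

Of every 100 steps computed alike whose labelled atoms bear over 0.10 e less charge, signs aside, at the transition state, acetonitrile in the conductor-like model lowers the barrier in 31, leaves it about the same in 36 and raises it in 33: this step is one of the 33 with the higher barrier; in SMD acetonitrile raises this step's barrier.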